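Two bonds have to break in the step `C[C@H:9]1[C:6](=[O:7])[CH2:2][CH:5]=[C:1]1c1ccc(Br)cc1>>C/[CH:9]=[C:1](/c1ccc(Br)cc1)[CH:5]=[CH2:2].[C-:6]#[O+:7]`, C9-C6 and C2-C6, and none has to form. The reactant holds a five-membered ring with a ketone in it, and a bromophenyl group on one ring carbon. Both bonds end at C6, the carbonyl carbon, and C6 departs with O7 as carbon monoxide. C6-O7 rises to a triple bond, and the remaining chain of four carbons, C9, C1, C5 and C2, reorganises its double bonds: C9-C1 rises to a double bond, C5-C2 rises to a double bond, and C1-C5 drops to a single bond. The step drawn here, read from left to right, is a cheletropic loss of carbon monoxide from a cyclic ketone to a diene.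

The structures leave the energies open. How high is the saddle point that connects reactant and products, and what does that height become as the kind of energy changes? How far does the end of the step lie from its start?

Throughout this discussion, energies are given in electronic energy at ωB97M-V/def2-TZVP//B3LYP-D3(BJ)/def2-SVP in the gas phase, unless something else is named, and a barrier is counted from the reactant at its lowest located minimum. The reference figure is a barrier in electronic energy above the reactant at its lowest located minimum at ωB97M-V/def2-TZVP//B3LYP-D3(BJ)/def2-SVP in the gas phase that comes to 59.5 kcal/mol.

Zero-point energy is the vibrational energy that a molecule retains even in its lowest vibrational state. It is the first term to place on the bare energy of both the reactant and the saddle point. Going from electronic energy to electronic energy with zero-point energy at B3LYP-D3(BJ)/def2-SVP in the gas phase lowers the barrier, counted from the reactant at its lowest located minimum, by 2.8 kcal/mol. With this term included, the step has a barrier in electronic energy with zero-point energy above the reactant at its lowest located minimum at ωB97M-V/def2-TZVP//B3LYP-D3(BJ)/def2-SVP in the gas phase that comes to 56.7 kcal/mol.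

Enthalpy is the next kind of energy to consider. Going from electronic energy to enthalpy at B3LYP-D3(BJ)/def2-SVP in the gas phase lowers the barrier, counted from the reactant at its lowest located minimum, by 2.3 kcal/mol. On that scale the step has a barrier in enthalpy above the reactant at its lowest located minimum at ωB97M-V/def2-TZVP//B3LYP-D3(BJ)/def2-SVP in the gas phase that comes to 57.2 kcal/mol.

Free energy comes next, and here the treatment of the vibrations enters as a choice. Going from electronic energy to free energy (harmonic, 1 atm) at B3LYP-D3(BJ)/def2-SVP in the gas phase lowers the barrier, counted from the reactant at its lowest located minimum, by 3.5 kcal/mol. The step then has a barrier in free energy (harmonic, 1 atm) above the reactant at its lowest located minimum at ωB97M-V/def2-TZVP//B3LYP-D3(BJ)/def2-SVP in the gas phase that comes to 56.0 kcal/mol. The low modes can be handled in a second way. Going from electronic energy to free energy (low modes after Grimme, 1 atm) at B3LYP-D3(BJ)/def2-SVP in the gas phase lowers the barrier, counted from the reactant at its lowest located minimum, by 3.4 kcal/mol. This treatment brings a barrier in free energy (low modes after Grimme, 1 atm) above the reactant at its lowest located minimum at ωB97M-V/def2-TZVP//B3LYP-D3(BJ)/def2-SVP in the gas phase that comes to 56.1 kcal/mol.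

The last choice is the standard state, which gives two further entries. One is a barrier in free energy (harmonic, 1 M) above the reactant at its lowest located minimum at ωB97M-V/def2-TZVP//B3LYP-D3(BJ)/def2-SVP in the gas phase that comes to 56.0 kcal/mol. The other is a barrier in free energy (low modes after Grimme, 1 M) above the reactant at its lowest located minimum at ωB97M-V/def2-TZVP//B3LYP-D3(BJ)/def2-SVP in the gas phase that comes to 56.1 kcal/mol.

These entries all belong to a single saddle point on a single path. Where the step leads remains to be stated. The step has a reaction energy of 25.1 kcal/mol in electronic energy between the minima at the two ends of the path at ωB97M-V/def2-TZVP//B3LYP-D3(BJ)/def2-SVP in the gas phase. The same path shows a reaction energy of 29.2 kcal/mol in electronic energy between the minima at the two ends of the path at B3LYP-D3(BJ)/def2-SVP in the gas phase.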